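`COC(=O)C[C:1]#[N+:7][CH-:3][C:2](OC)=[O:6]`

What sits around the reacting atoms? The reactant carries two methyl ester groups. C1 bears a methylene group, and that methylene leads to the first ester. C1 is triple-bonded to N7, which has a formal plus charge. N7 is joined to C3, a carbon with one hydrogen and a formal minus charge. C3 is bonded to C2, the carbonyl carbon of the second ester, and C2 holds a methoxy group and the carbonyl oxygen O6. The step as drawn is `COC(=O)C[C:1]#[N+:7][CH-:3][C:2](OC)=[O:6]>>COC(=O)C[c:1]1[o:6][c:2](OC)[cH:3][n:7]1`.

Which bond is new? O6 and C1 stand apart on the left and are bonded on the right, so C1-O6 forms. The new bond closes the loop through C1, N7, C3, C2 and O6. The ring of the product has five atoms. C2-O6 drops to a single bond, C1-N7 drops to a double bond, and C3-C2 rises to a double bond. The methoxy group stays on C2, and the methylene group with its ester stays on C1.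

The step drawn here, read from left to right, is a ring closure of a C-acyl nitrile ylide to an oxazole.

How high is the barrier on the way to this ring? A number needs a convention first, and here energies are given in electronic energy at ωB97M-V/def2-TZVP//B3LYP-D3(BJ)/def2-SVP in the gas phase and a barrier is counted from the reactant at its lowest located minimum, unless something else is named. On that footing, the closure has a 5.9 kcal/mol barrier above the reactant at its lowest located minimum, in electronic energy at ωB97M-V/def2-TZVP//B3LYP-D3(BJ)/def2-SVP in the gas phase.

Does that number depend on the level of theory? Here the geometries stay in place and the energy method changes: one set of structures, the saddle point and the minima on both sides as optimised at B3LYP-D3(BJ)/def2-SVP, gives a barrier in electronic energy above the reactant at its lowest located minimum in the gas phase of 7.9 kcal/mol at B3LYP-D3(BJ)/def2-SVP, 9.0 kcal/mol at M06-2X/def2-TZVP, 7.1 kcal/mol at PBE0-D3(BJ)/def2-TZVP, 7.8 kcal/mol at ωB97X-D/def2-TZVP and 5.9 kcal/mol at ωB97M-V/def2-TZVP.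

How does each level compare with the one that produced the geometries? In one case, with B3LYP-D3(BJ)/def2-SVP as the reference, M06-2X/def2-TZVP//B3LYP-D3(BJ)/def2-SVP gives a barrier, counted from the reactant at its lowest located minimum, that is 1.1 kcal/mol higher, in electronic energy in the gas phase. In a second case, with B3LYP-D3(BJ)/def2-SVP as the reference, PBE0-D3(BJ)/def2-TZVP//B3LYP-D3(BJ)/def2-SVP moves the barrier, counted from the reactant at its lowest located minimum, by no more than 0.8 kcal/mol, in electronic energy in the gas phase: the two values count as about the same. In a third case, with B3LYP-D3(BJ)/def2-SVP as the reference, ωB97X-D/def2-TZVP//B3LYP-D3(BJ)/def2-SVP moves the barrier, counted from the reactant at its lowest located minimum, by no more than 0.1 kcal/mol, in electronic energy in the gas phase: the two values count as about the same.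

What happens to the barrier once a surrounding solvent is modelled? Two models of one solvent come first: going from the gas phase to a conductor-like polarizable continuum model of acetonitrile at B3LYP-D3(BJ)/def2-SVP, in electronic energy, moves the barrier, counted from the reactant at its lowest located minimum, by 0.4 kcal/mol: the two values count as about the same, and going from the gas phase to the SMD (solvation model based on density) continuum model of acetonitrile at B3LYP-D3(BJ)/def2-SVP, in electronic energy, moves the barrier, counted from the reactant at its lowest located minimum, by 0.5 kcal/mol: the two values count as about the same. Two models of a second solvent come next: going from the gas phase to a conductor-like polarizable continuum model of toluene at B3LYP-D3(BJ)/def2-SVP, in electronic energy, moves the barrier, counted from the reactant at its lowest located minimum, by 0.2 kcal/mol: the two values count as about the same, and going from the gas phase to the SMD (solvation model based on density) continuum model of toluene at B3LYP-D3(BJ)/def2-SVP, in electronic energy, moves the barrier, counted from the reactant at its lowest located minimum, by 0.1 kcal/mol: the two values count as about the same.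

Where does the step lead?

The closure shows a reaction energy that comes to -29.7 kcal/mol between the minima at the two ends of the path, in electronic energy at ωB97M-V/def2-TZVP//B3LYP-D3(BJ)/def2-SVP in the gas phase.

The step also shows a reaction energy that comes to -21.7 kcal/mol between the minima at the two ends of the path, in electronic energy at B3LYP-D3(BJ)/def2-SVP in the gas phase.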